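`C=C/[CH:2]=[CH:1]\[CH:8]=[CH:6]/[CH2:4]c1ccoc1`

How does swapping the 3-furyl group on C4 for a benzyl group change this hydrogen shift?

Start with the two drawings. The 3-furyl member is `C=C/[CH:2]=[CH:1]\[CH:8]=[CH:6]/[CH2:4]c1ccoc1>>C=C[CH2:2]/[CH:1]=[CH:8]\[CH:6]=[CH:4]\c1ccoc1`, and the benzyl member is `C=C/[CH:2]=[CH:1]\[CH:8]=[CH:6]/[CH2:4]Cc1ccccc1>>C=C[CH2:2]/[CH:1]=[CH:8]\[CH:6]=[CH:4]\Cc1ccccc1`. Read the labels along the chain: C4 carries H4 and is joined to C6, C6 to C8, C8 to C1 and C1 to C2. In this one step the H4-C2 bond forms and the H4-C4 bond breaks. As drawn, C4-C6 rises to a double bond, C8-C1 rises to a double bond, C6-C8 drops to a single bond and C1-C2 drops to a single bond.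

The changed group sits on C4 itself, the atom whose bond to H4 breaks. In the 3-furyl member a ring carbon is bonded straight to C4. In the benzyl member a methylene carbon stands between C4 and the benzene ring. C2, at the other end of the chain, carries the same vinyl group in both members.

That leaves some open questions. What does the change on C4 do to the barrier? Does the H4-C4 bond look different at the transition state, and what about H4-C2? Where does each reaction end?

Take the barrier now, with one convention in place: energies are given in electronic energy at ωB97M-V/def2-TZVP//B3LYP-D3(BJ)/def2-SVP in the gas phase and a barrier is counted from the reactant at its lowest located minimum, unless something else is named. For this pair, from the 3-furyl member to the benzyl member the barrier in electronic energy above the reactant at its lowest located minimum at ωB97M-V/def2-TZVP//B3LYP-D3(BJ)/def2-SVP in the gas phase goes up by 3.5 kcal/mol, from 39.6 kcal/mol to 43.1 kcal/mol.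

Next come the transition states, and here by bond order is meant the Wiberg bond order in the IAO basis, by charge the IAO charge, at B3LYP-D3(BJ)/def2-SVP. As for the place on the path, the transition state is central in both members. Turning to H4-C4, H4-C2 and the atoms they join, the two members are about the same in the mean share of their change in bond order that the two forming and breaking bonds have made, the charge on H4, the charge on C4, the charge on C2 and the synchronicity, all at the transition state.

Then look at the products. In the 3-furyl product the ring is bonded straight to the double bond C4-C6, and in the benzyl product the methylene carbon separates them. At the end of the path, the reaction energy in electronic energy between the reactant and the product, each at its lowest located minimum at ωB97M-V/def2-TZVP//B3LYP-D3(BJ)/def2-SVP in the gas phase for the 3-furyl member, -0.3 kcal/mol, is lower than that for the benzyl member, 4.1 kcal/mol.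

Set beside the first pair of barriers, the barrier in electronic energy above the reactant at its lowest located minimum at B3LYP-D3(BJ)/def2-SVP in the gas phase for the benzyl member, 41.3 kcal/mol, is higher than that for the 3-furyl member, 36.4 kcal/mol.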